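On seeing `[H]/[N:1]=[C:7](/C)[O:9]C[C:2]#[CH:6]` beside its products `C=C1CO1` and `CC#N`, the forecaster thought of a fragmentation that expels a nitrile. The forecaster pictured all the bond changes as parts of one event.

What do the drawn structures demand? H1 leaves N1 and goes to the terminal alkyne carbon C6. The C7-O9 bond breaks. O9 then has to find C2, where the O9-C2 bond forms and closes a three-membered ring with an exocyclic double bond. C7 and N1 stay joined and end as the cyano group of `CC#N`.

How high should the barrier be? The forecaster reasoned that the hydrogen would be poorly aligned with the alkyne for its transfer. It reasoned further that the oxygen would have to bend back toward C2 against the linear propargyl unit. The emerging cyano group was thought to help, but the forecaster judged that the small ring would cancel that help. A costly step was therefore expected.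

Where should the atoms stand at the top? The forecaster expected the hydrogen to be roughly midway between N1 and C6. The C7-O9 bond was expected to be stretched toward a nitrile and a departing oxygen. The forecaster concluded that the transition state should be central, since it assumed bonds about midway in their change and a small energy change overall.

Now the calculation, beginning with geometry. At the saddle point the reacting atoms form a ring of six atoms, and the structure has a single imaginary frequency of 1006i cm-1. For the hydrogen, the optimised structure has C6-H1 at 1.34 Å at the transition state and N1-H1 at 1.30 Å. On that forming bond, the forecast of 1.40 Å for C6-H1 came out 0.06 Å too long, which counts as a hit.

What of the bond to oxygen? It starts as C7-O9 at 1.37 Å at the reactant end of the path, and the saddle point shows C7-O9 at 2.17 Å at the transition state. The forecast of 1.90 Å for C7-O9 came out 0.27 Å too short.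

Which motion carries the system over the top? In the imaginary mode C6-H1 makes up 50% of the stretching of the four forming and breaking bonds in the imaginary mode, and N1-H1 makes up 49% of the stretching of the four forming and breaking bonds in the imaginary mode.

How far have the bonds come? A word on the measures used: the bond orders are of Wiberg's kind, in the IAO basis and the charges are IAO charges, at B3LYP-D3(BJ)/def2-SVP. By these measures C7-O9 has covered 78% of the way to its product bond order at the transition state, while O9-C2 has covered 28% of the way to its product bond order. For the two bonds to hydrogen, C6-H1 has covered 45% of the way to its product bond order and N1-H1 has covered 54% of the way to its product bond order. Oxygen carries a charge of -0.35 e on O9 at the reactant end of the path and a charge of -0.61 e on O9 at the transition state. As an overall figure, on average the four forming and breaking bonds stand at 51% of their change in bond order. Regarding the place of the saddle point on the path, the blind forecast that the transition state would be central holds: the transition state is central.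

What does the step cost? For everything that comes now, energies are given in electronic energy at M06-2X/def2-TZVP//B3LYP-D3(BJ)/def2-SVP in the gas phase, unless something else is named, and a barrier is counted from the minimum at the reactant end of the path. The two ends of the path are separated by a reaction energy of 7.0 kcal/mol in electronic energy between the minima at the two ends of the path at M06-2X/def2-TZVP//B3LYP-D3(BJ)/def2-SVP in the gas phase. The climb to the saddle point comes out as a barrier of 74.1 kcal/mol in electronic energy above the minimum at the reactant end of the path at M06-2X/def2-TZVP//B3LYP-D3(BJ)/def2-SVP in the gas phase. Set against this number, the blind forecast of 50.0 kcal/mol for the barrier in electronic energy above the minimum at the reactant end of the path at M06-2X/def2-TZVP//B3LYP-D3(BJ)/def2-SVP in the gas phase came out 24.1 kcal/mol too low.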